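`C[Si](C)(C)[N:9]=[N+:3]=[N-:7].COC[C:5]#[CH:6]`

Let us start on the board with what is drawn. The azide is the same in all four members, `C[Si](C)(C)[N:9]=[N+:3]=[N-:7]`: the trimethylsilyl group sits on N9, N3 stands in the middle, and N7 is the open end. Facing it we draw an alkyne whose terminal carbon C6 carries a hydrogen and whose inner carbon C5 carries the group that varies. Written out for the methoxymethyl member, the reaction is `C[Si](C)(C)[N:9]=[N+:3]=[N-:7].COC[C:5]#[CH:6]>>COC[c:5]1[n:7][n:3][n:9]([Si](C)(C)C)[cH:6]1`. Two new bonds are drawn, N9-C6 and N7-C5, and the reacting atoms form a ring of five atoms at the transition state. The drawn product `COC[c:5]1[cH:6][n:9]([Si](C)(C)C)[n:3][n:7]1` is a five-membered ring, with the trimethylsilyl group still on N9 and the varied group on C5.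

Now we look along the series. The methoxymethyl member brings `[CH:6]#[C:5]COC`, the methoxy member `[CH:6]#[C:5]OC`, the methyl member `[CH:6]#[C:5]C` and the hydroxymethyl member `[CH:6]#[C:5]CO`. Let us sort them by what stands on C5. In the methoxy member an oxygen is bonded directly to C5. The other three have a saturated carbon on C5. In the methoxymethyl and hydroxymethyl members that carbon carries an oxygen, the one with a methyl group on it and the other with a hydrogen. In the methyl member the carbon on C5 carries hydrogens alone.

From the drawings alone, the forecaster reasoned that the barriers should follow how the group on C5 polarizes the triple bond and how it can interact with the approaching azide. The forecaster expected that an oxygen lone pair on C5 would conjugate into the triple bond of the methoxy member. It reasoned, mistakenly, that this polarization would match N7 going to C5 and N9 going to C6 (it matches the reverse, with the nucleophilic C6 meeting the azide's electrophilic end N7), and so expected that the barrier would sit below all the others. The forecaster thought that the saturated carbon of the other three would cut that conjugation off. It expected that the hydroxyl of the hydroxymethyl member would reach toward an azide nitrogen and lower the barrier noticeably relative to methyl. The ether oxygen of the methoxymethyl member should help the attack of N7 a little, and it would offer no hydrogen to donate. The forecaster judged that the methyl member would have neither effect and would sit highest. The expected rising sequence would run methoxy, hydroxymethyl, methoxymethyl, methyl.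

Ahead of any barrier on the board, we fix the bookkeeping: energies are given in electronic energy at ωB97M-V/def2-TZVP//B3LYP-D3(BJ)/def2-SVP in the gas phase, unless something else is named, and a barrier is counted from the separated molecules. Now we write the four barriers up. The blind forecast that the barriers would rise in the order the methoxy member, the hydroxymethyl member, the methoxymethyl member and the methyl member does not hold: in rising order of the barrier in electronic energy above the separated molecules at ωB97M-V/def2-TZVP//B3LYP-D3(BJ)/def2-SVP in the gas phase: the hydroxymethyl member, 20.1 kcal/mol, and the methoxymethyl member, 20.4 kcal/mol, about the same; the methyl member, 23.2 kcal/mol, and the methoxy member, 24.0 kcal/mol, about the same. Across the series we count a range of 3.9 kcal/mol between the lowest and the highest value of the barrier in electronic energy above the separated molecules at ωB97M-V/def2-TZVP//B3LYP-D3(BJ)/def2-SVP in the gas phase in the series.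

Next we add a second column to the board, the reaction energies. In rising order of the reaction energy in electronic energy between the separate, relaxed molecules of the two sides at ωB97M-V/def2-TZVP//B3LYP-D3(BJ)/def2-SVP in the gas phase: the methoxy member, -75.2 kcal/mol; the hydroxymethyl member, -69.4 kcal/mol, and the methoxymethyl member, -68.9 kcal/mol, about the same; the methyl member, -66.4 kcal/mol. Does the reaction energy go along with the barrier here?

Among the four members, in two of the four pairs that differ in both, the lower barrier in electronic energy above the separated molecules at ωB97M-V/def2-TZVP//B3LYP-D3(BJ)/def2-SVP in the gas phase goes with the lower reaction energy between the separate, relaxed molecules of the two sides, in the other two with the higher: the two do not go one way together.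

Next on the board come the distances at the transition state. We take N7-C5 across the members. In rising order of the length of N7-C5 at the transition state: the methoxymethyl member, 2.17 Å, and the methyl member, 2.17 Å, and the hydroxymethyl member, 2.19 Å, about the same; the methoxy member, 2.26 Å. Inside each structure we can also put the two forming bonds side by side. N9-C6 at the transition state of the hydroxymethyl member, 2.13 Å, is shorter than N7-C5, 2.19 Å, and N9-C6 at the transition state of the methoxy member, 2.16 Å, is shorter than N7-C5, 2.26 Å. N9-C6 at the transition state of the methyl member, 2.15 Å, and N7-C5, 2.17 Å, are about the same, and the saddle point of the methoxymethyl member has 2.14 Å for N9-C6 and 2.17 Å for N7-C5 at the transition state of the methoxymethyl member.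

Distances are one view of the saddle point, and bond change is another. To talk about bond change we need a yardstick: bond orders are Wiberg bond orders in the IAO basis, at B3LYP-D3(BJ)/def2-SVP. The transition state is early in all four members. Let us ask how much of the change is done at each saddle point. The two forming bonds have made 24% of their change in bond order on average at the transition state of the methoxymethyl member, and the two forming bonds have made 24% of their change in bond order on average at the transition state of the methyl member. The two forming bonds have made 24% of their change in bond order on average at the transition state of the hydroxymethyl member, and the two forming bonds have made 22% of their change in bond order on average at the transition state of the methoxy member. Turning from lengths to bond orders, N9-C6 and N7-C5 are about equally far along at the transition state of the hydroxymethyl member, and N9-C6 and N7-C5 are about equally far along at the transition state of the methoxy member.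

How evenly do the bonds change across the four? We note a synchronicity of 0.92 at the transition state of the methoxy member. Beside it stand a synchronicity of 0.96 at the transition state of the methoxymethyl member, a synchronicity of 0.97 at the transition state of the methyl member and a synchronicity of 0.96 at the transition state of the hydroxymethyl member.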